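The step is drawn here: `[Rh+2:4]<-1<-2<-3<-4(<-[c-]5(C)[c]1([c]2([c]4(C)[c]53C)C)C)([O:6]C(=[O:5])C(C)(C)C)<-[n:3]1c2c(ccc1-c1cc(OC)cc(OC)[cH:1]1)cccn2>>[Rh+2:4]<-1<-2<-3<-45(<-[n:3]6c(ccc7c6nccc7)-c6[c:1]5c(cc(c6)OC)OC)(<-[O:6]=C([OH:5])C(C)(C)C)<-[c]5(C)[c-]1([c]2([c]3([c]45C)C)C)C` Begin at the unbound nitrogen of the naphthyridine, a pair of fused aromatic rings, and cross the ring fusion to N3, the second ring nitrogen, which holds Rh4. The carbon beside N3 carries an aryl ring with two methoxy groups. On that ring, C1 bears H1 and stands between the carbon joined to the naphthyridine and a carbon bearing methoxy. The other carbon beside that join holds its own hydrogen in the same surroundings, and the labels pick C1. The source of energies and structures is a neural network potential, OrbMol v2. Arriving at the metal, we read the rest of its surroundings. The ligands on Rh4 at the start include pentamethylcyclopentadienyl and pivalate, with O6 the pivalate oxygen on Rh4 and O5 its partner on the same carbon. The step is a carbon-hydrogen cleavage at rhodium in which a bound carboxylate takes the hydrogen. In the drawing Rh4-C1 and H1-O5 form while C1-H1 breaks. At the finish, pivalic acid stays on Rh4 through O6, and N3, Rh4, C1 and the two carbons between them form one ring.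

How far is C1 from the metal as the step begins? The drawing leaves it out, but at the start C1 is in contact with Rh4. At the outset Rh4-C1 is 2.46 Å, at the top 2.18 Å, at the finish 2.04 Å. How far has the hydrogen travelled at the top? C1-H1 is 1.09 Å at the outset and 1.32 Å at the top. H1-O5 passes from 1.30 Å at the top to 0.99 Å at the finish. Does H1 pass in a line between C1 and O5? The angle C1-H1-O5 is 173° at the top. Does the metal loosen its hold on O6 along the way? Rh4-O6 stands at 2.10 Å at the top, against 2.06 Å at the outset and 2.16 Å at the finish. What bite does the new ring take at the metal? At the top the angle N3-Rh4-C1 is 76°, at the finish 77°.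

OrbMol v2 was fitted to ωB97M-V/def2-TZVPD, and a small network taught at that level on like steps corrected the electronic energies. The complex is a cation with one charge, taken without a counterion. The scale is gas-phase electronic energy, from the starting minimum. The step faces a barrier that comes to 7.7 kcal/mol. One starting conformer lies behind the barrier. The step ends 5.1 kcal/mol below its start, and the finish faces 12.8 kcal/mol for the reverse step. The start is the form with one carboxylate arm free, and the cost of reaching it from the chelate is not counted. Zero-point energy is left out of the electronic energies, and a hydrogen moves in this step.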